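`O=[N+]([O-])[C:8]1=[CH:6][C@H:1]2O[C@@H:3]1[CH:9]=[CH:7]2`

The nitro group stands on C8, and C8 shares a double bond with C6, which carries one hydrogen. C8 is joined to the bridgehead C3, C6 to the bridgehead C1, and each bridgehead holds a hydrogen and the bridging oxygen. On the other side a second double bond links C7 and C9, with C7 attached to C1 and C9 attached to C3. The step as drawn is `O=[N+]([O-])[C:8]1=[CH:6][C@H:1]2O[C@@H:3]1[CH:9]=[CH:7]2>>O=[N+]([O-])[C:8]#[CH:6].o1[cH:1][cH:7][cH:9][cH:3]1`. The bicycle holds a six-membered carbon ring, and the bridging oxygen divides it into two five-membered rings. Comparing the two sides, C6 and C8 leave with the nitro group as an alkyne, while the oxygen, C1, C7, C9 and C3 remain as the five-membered ring of furan. Two bonds must therefore break, C1-C6 and C3-C8, and no new bond joins atoms that were apart. Read in reverse, the step is the addition of furan across the triple bond of the nitroalkyne, so the forward direction is a retro-Diels-Alder cleavage. Three curved arrows around that carbon ring describe the electrons. The pair of C1-C6 passes into C1-C7, which gains double-bond character; the pair of the double bond C7-C9 passes into C9-C3, which gains double-bond character, and C7-C9 drops to a single bond; the pair of C3-C8 passes into C8-C6, which rises to a triple bond. The bridging oxygen keeps both its bonds, and the nitro group keeps its bonds and its formal charges. The two breaking bonds differ as drawn: C3-C8 ends at the nitro-bearing carbon, C1-C6 at the carbon with hydrogen. How high is the saddle point on the way to these two fragments?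

Energies are electronic, at B3LYP-D3(BJ)/def2-SVP; the barrier is counted from the minimum at the reactant end of the path; each number in a solvent rests on single points at the gas-phase geometries and is set against the gas phase; 0.5 kcal/mol or less counts as about the same. The calculation gives this cleavage a barrier of 40.6 kcal/mol in the gas phase. In the conductor-like model acetonitrile lowers the barrier by 0.8 kcal/mol and toluene lowers it by 0.4 kcal/mol: the second counts as about the same as in the gas phase. In SMD acetonitrile raises the barrier by 0.3 kcal/mol and toluene raises it by 0.8 kcal/mol: the first counts as about the same as in the gas phase. The two continuum models part most for toluene: SMD gives a barrier 1.2 kcal/mol higher than the conductor-like model. The charges are IAO charges. The labelled atoms are the bridgehead carbons C1 and C3, the nitro-bearing C8 with its neighbour C6, and the alkene carbons C7 and C9; at them C1-C6 and C3-C8 break, C1-C7 and C9-C3 gain double-bond character, C8-C6 rises to a triple bond and C7-C9 drops to a single bond. The labelled atoms bear about as much charge, whatever its sign, at the transition state as at the reactant end of the path. In every 100 steps computed alike whose labelled atoms bear about as much charge, signs aside, at the transition state, acetonitrile in the conductor-like model lowers the barrier in 51, raises it in 16 and leaves it about the same in 33: this step belongs to the 51 with the lower barrier; in SMD acetonitrile leaves this step's barrier about the same.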